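Exam question: trace the reaction `C[N:5]=[N+:6]=[N-:8].Brc1ccc([C:7]#[CH:2])cc1>>C[n:5]1[n:6][n:8][cH:2][c:7]1-c1ccc(Br)cc1` along its path, from the reactant end to the product end.

Answer: at the reactant end stand the two partners, `C[N:5]=[N+:6]=[N-:8]` and `Brc1ccc([C:7]#[CH:2])cc1`, with every bond as drawn. In the first, three nitrogen atoms form a chain, N5, N6, N8, joined by two drawn double bonds: N5 carries the methyl group, N6 the formal positive charge and N8 the formal negative charge. In the second, C7 and C2 are joined by a triple bond: C7 carries a benzene ring with a bromine atom in the para position, and C2 carries one hydrogen.

The step drawn here, read from left to right, is a 1,3-dipolar cycloaddition of an azide to an alkyne.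

Two bonds form: N5-C7 and N8-C2. N5, the nitrogen with the methyl group, bonds to C7, the carbon with the benzene ring. N8, the terminal nitrogen, bonds to C2, the carbon with the hydrogen. The drawn product `C[n:5]1[n:6][n:8][cH:2][c:7]1-c1ccc(Br)cc1` holds a five-membered ring made of N5, N6, N8, C2 and C7. The methyl group stays on N5 and the benzene ring on C7, so these two groups stand on neighbouring ring atoms. C7-C2, drawn as a triple bond in the alkyne, lies inside that ring, as do N5-N6 and N6-N8.

Energies and bond orders come next. For all that comes, energies are given in electronic energy at B3LYP-D3(BJ)/def2-SVP in the gas phase and a barrier is counted from the complex of the two partners, unless something else is named. Also, charges are IAO charges and bond orders are Wiberg bond orders in the IAO basis.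

The atoms to watch are the two pairs that must join, N5 with C7 and N8 with C2. In the calculation, once 2% of the stretch of the path in which the bonds change lies behind, the electronic energy at B3LYP-D3(BJ)/def2-SVP in the gas phase has come to 12.9 kcal/mol above the complex of the two partners; N5-C7 measures 2.49 Å (bond order 0.07), N8-C2 measures 2.47 Å (0.08).

Where does the transition state lie? The transition state comes at 29% of the stretch of the path in which the bonds change.

How high is that point? The climb comes out as a barrier of 19.5 kcal/mol at B3LYP-D3(BJ)/def2-SVP in the gas phase, in electronic energy, above the complex of the two partners. Beside it stands a barrier of 23.5 kcal/mol at ωB97M-V/def2-TZVP//B3LYP-D3(BJ)/def2-SVP in the gas phase, in electronic energy, above the complex of the two partners.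

How far have the two forming bonds come at that point? The two forming bonds have made 22% of their change in bond order at the transition state, on average: by that measure (under 40% early, over 60% late) it is early; where it lies on the way, in per cent of the stretch, is another measure.

The path runs in one stage.

Now return to N5-C7 and N8-C2, the two forming bonds. Along the computed path, once 97% of the stretch of the path in which the bonds change lies behind, the electronic energy at B3LYP-D3(BJ)/def2-SVP in the gas phase has come to 52.2 kcal/mol below the complex of the two partners; N5-C7 measures 1.49 Å (bond order 1.13), N8-C2 measures 1.39 Å (1.29).

The path goes on beyond the point at 97% of that stretch: the energy there is still 15.5 kcal/mol above the minimum at the product end of the path. The step as drawn has a -67.7 kcal/mol reaction energy at B3LYP-D3(BJ)/def2-SVP in the gas phase, in electronic energy, between the minima at the two ends of the path.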